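How high is the barrier of the step below, and which number does it take in each kind of energy?

In the triazine `C[c:2]1nc[cH:5][n:6][n:7]1`, a methyl group sits on C2, and C2 is bonded to N7 and to another ring nitrogen. C5 is bonded to N6 and carries one hydrogen. In the alkyne `[CH:1]#[C:4]C(C)(C)C`, C4 carries a tert-butyl group and C1 carries one hydrogen. The reaction as drawn is `C[c:2]1nc[cH:5][n:6][n:7]1.CC(C)(C)[C:4]#[CH:1]>>CC(C)(C)[c:4]1[c:2](C)nc[cH:5][cH:1]1.[N:6]#[N:7]`. Two bonds form and two break. The new bond C2-C4 joins the carbon bearing the methyl group to the carbon bearing the tert-butyl group, and the new bond C5-C1 joins the two carbons that carry hydrogen. C2-N7 and N6-C5 break, so N6 and N7 leave the ring as dinitrogen. Do these changes belong to one kinetic step? Does a bicyclic adduct stand on the path as a minimum? How high does the saddle point lie?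

As drawn, from left to right, this step is a Diels-Alder reaction of a triazine or pyridazine with an alkyne in which dinitrogen leaves in the same kinetic step. From the saddle point the path followed at this level leads down to the aromatic ring and dinitrogen and passes the bicyclic adduct's geometry without stopping at a minimum.

To put a height on the saddle point, what follows is electronic energy at ωB97M-V/def2-TZVP on geometries from B3LYP-D3(BJ)/def2-SVP in the gas phase, with each barrier counted from the separated molecules, wherever nothing else is named. The bare electronic energy gives the step a barrier of 30.2 kcal/mol above the separated molecules, in electronic energy at ωB97M-V/def2-TZVP//B3LYP-D3(BJ)/def2-SVP in the gas phase. Zero-point energy is the first term to enter, and with it the step has a barrier of 31.1 kcal/mol above the separated molecules, in electronic energy with zero-point energy at ωB97M-V/def2-TZVP//B3LYP-D3(BJ)/def2-SVP in the gas phase. Going from electronic energy to electronic energy with zero-point energy at B3LYP-D3(BJ)/def2-SVP in the gas phase moves the barrier, counted from the separated molecules, by 0.9 kcal/mol: the two values count as about the same.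

The enthalpy of activation is the difference in enthalpy between the saddle point and the separated molecules: the electronic energy difference plus the zero-point, thermal and pressure-volume terms. In enthalpy the step has a barrier of 30.5 kcal/mol above the separated molecules, in enthalpy at ωB97M-V/def2-TZVP//B3LYP-D3(BJ)/def2-SVP in the gas phase. Going from electronic energy to enthalpy at B3LYP-D3(BJ)/def2-SVP in the gas phase moves the barrier, counted from the separated molecules, by 0.3 kcal/mol: the two values count as about the same.

Free energy is the next kind, and the calculation assigns the step a barrier of 44.0 kcal/mol above the separated molecules, in free energy (harmonic, 1 atm) at ωB97M-V/def2-TZVP//B3LYP-D3(BJ)/def2-SVP in the gas phase. Going from electronic energy to free energy (harmonic, 1 atm) at B3LYP-D3(BJ)/def2-SVP in the gas phase raises the barrier, counted from the separated molecules, by 13.8 kcal/mol. The low modes are the next choice, and their separate treatment leads to a barrier of 44.4 kcal/mol above the separated molecules, in free energy (low modes after Grimme, 1 atm) at ωB97M-V/def2-TZVP//B3LYP-D3(BJ)/def2-SVP in the gas phase. Going from electronic energy to free energy (low modes after Grimme, 1 atm) at B3LYP-D3(BJ)/def2-SVP in the gas phase raises the barrier, counted from the separated molecules, by 14.2 kcal/mol. The standard state is the last choice, and the step then has a barrier of 42.1 kcal/mol above the separated molecules, in free energy (harmonic, 1 M) at ωB97M-V/def2-TZVP//B3LYP-D3(BJ)/def2-SVP in the gas phase. Going from electronic energy to free energy (harmonic, 1 M) at B3LYP-D3(BJ)/def2-SVP in the gas phase raises the barrier, counted from the separated molecules, by 11.9 kcal/mol. With both choices made, the saddle point stands at a barrier of 42.5 kcal/mol above the separated molecules, in free energy (low modes after Grimme, 1 M) at ωB97M-V/def2-TZVP//B3LYP-D3(BJ)/def2-SVP in the gas phase. Going from electronic energy to free energy (low modes after Grimme, 1 M) at B3LYP-D3(BJ)/def2-SVP in the gas phase raises the barrier, counted from the separated molecules, by 12.3 kcal/mol.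

Where does the step lead? The path has a reaction energy of -85.4 kcal/mol between the minima at the two ends of the path, in electronic energy at B3LYP-D3(BJ)/def2-SVP in the gas phase. It also has a reaction energy of -88.7 kcal/mol between the minima at the two ends of the path, in electronic energy at ωB97M-V/def2-TZVP//B3LYP-D3(BJ)/def2-SVP in the gas phase.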